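Question: for the rearrangement `C=[C:9](C/[C:7](C)=[CH:4]\N)[C:6](C)=O>>C=[C:9]1C[C@:7]1(C)[C@H:4](N)[C:6](C)=O`, what could be foretold from the structures alone about the barrier, the lengths of the changing bonds and the place of the saddle point on the path, and what does the calculation give?

The forecaster could see the two drawn structures, the list of bonds that change, and the level and medium asked for. It could see no energy, no distance and no bond order. In the reactant `C=[C:9](C/[C:7](C)=[CH:4]\N)[C:6](C)=O` the acetyl carbon C6 is bonded to C9, which also carries a terminal methylene group. A methylene bridge links C9 to C7. C7 bears a methyl group and is doubly bonded to C4, and C4 carries the amino group. In the product `C=[C:9]1C[C@:7]1(C)[C@H:4](N)[C:6](C)=O` the acetyl group stands on C4, and C9, the bridging methylene and C7 make up a three-membered ring that keeps the exocyclic double bond at C9. Read off the drawings, C6-C4 forms, C9-C7 forms and C6-C9 breaks, while C7-C4 drops to a single bond. The reacting atoms C6, C9, C7 and C4 form a ring of four atoms at the transition state.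

The forecaster mistook C4 for the nucleophilic carbon, which in this enamine is C7, and pictured the amino nitrogen pushing electron density through C4 onto the carbonyl carbon C6. It reasoned that the bond from C6 to C9 would loosen as this happens, and that its electrons would settle on C9 and the neighbouring methylene as negative charge. That fragment was then expected to close onto a positively polarised C7. The forecaster argued that such a separation of charge should find poor support in the gas phase, so the barrier should be raised by it. The forecaster thought that the product gives up the conjugation of the reactant and takes on a small ring, so the driving force should be small. The forecaster concluded that the saddle point would therefore lie in the middle of the path. For the geometry, the forecaster assumed that the acetyl group would have to be detached to a great extent before C4 could take it up, so C6-C9 should be much stretched. The forecaster judged that ring closure would be the final event, so C9-C7 should still stand beyond a bonding distance.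

Now the computed geometry, taking the breaking bond as the starting point. The optimised reactant has a C6-C9 distance of 1.51 Å at the reactant end of the path, and the saddle point shows a C6-C9 distance of 1.78 Å at the transition state. On this length, the forecast of 2.10 Å for C6-C9 is 0.32 Å longer than the calculated value. The ring-closing contact comes next: the saddle point has a C9-C7 distance of 1.83 Å, against a C9-C7 distance of 1.47 Å at the product end of the path. The blind forecast of 2.30 Å for C9-C7 at the transition state is 0.47 Å longer than the calculated value. The third contact, the one that takes up the acetyl group, appears with a C6-C4 distance of 1.65 Å, and C9-C7 at the transition state, 1.83 Å, is longer than C6-C4, 1.65 Å.

How far has each bond come? A convention is needed for that: bond orders are Wiberg bond orders in the IAO basis and charges are IAO charges, at B3LYP-D3(BJ)/def2-SVP. By this count C6-C4 has covered 80% of the way to its product bond order at the transition state, while C9-C7 has covered 38% of the way to its product bond order and C6-C9 has covered 40% of the way to its product bond order. The former double bond carries a bond order of 1.05 for C7-C4. The calculation also finds that along the path the bonds change in one stage, with a synchronicity of 0.74 at the transition state. In the mean, on average the three forming and breaking bonds stand at 53% of their change in bond order at the transition state. Concerning the place of the saddle point, the blind forecast that the transition state would be central holds: the saddle point is central.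

The charges can be followed on two atoms. C7 goes from a charge of -0.06 e on C7 at the reactant end of the path to a charge of 0.18 e on C7 at the transition state. C9 goes from a charge of -0.04 e on C9 at the reactant end of the path to a charge of -0.03 e on C9 at the transition state.

What remains is the energy, and its convention comes with it: unless something else is named, an energy here is an electronic energy at M06-2X/def2-TZVP on geometries from B3LYP-D3(BJ)/def2-SVP in the gas phase, and a barrier is counted from the minimum at the reactant end of the path. Between the two ends the calculation gives a reaction energy of 19.8 kcal/mol in electronic energy between the minima at the two ends of the path at M06-2X/def2-TZVP//B3LYP-D3(BJ)/def2-SVP in the gas phase. The climb to the saddle point comes out as a barrier of 75.4 kcal/mol in electronic energy above the minimum at the reactant end of the path at M06-2X/def2-TZVP//B3LYP-D3(BJ)/def2-SVP in the gas phase. Set against that number, the blind forecast of 38.0 kcal/mol for the barrier in electronic energy above the minimum at the reactant end of the path at M06-2X/def2-TZVP//B3LYP-D3(BJ)/def2-SVP in the gas phase lies 37.4 kcal/mol under the calculated value.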